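Student: In `C[S@@:9](=O)[O:2][CH2:8][C:5](C(F)F)=[CH2:4]>>C[S@:9](=O)([CH2:4][C:5](C(F)F)=[CH2:8])=[O:2]`, what has to happen to the bonds, and how high is the climb?

Tutor: The bond to make is C4-S9, and the bond to break is C8-O2. As drawn, from left to right, this step is a [2,3] rearrangement of an allyl sulfinate to an allyl sulfone. Now look at what sits around those atoms. S9 carries a methyl group, an oxo oxygen and O2. O2 links S9 to the methylene C8, C8 is attached to C5, and C5 bears the difluoromethyl group and the double bond to the terminal methylene C4. On the product side, C4-C5 drops to a single bond, C5-C8 rises to a double bond, and O2-S9 rises to a double bond.

That leaves some open questions. Do these changes happen in one go? Which of the two drawn bonds moves first? What happens to the charge on O2 and S9?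

Along the path the bonds change in one stage. At the saddle point the reacting atoms form a ring of five atoms, and the optimised structure has C4-S9 at 2.46 Å and C8-O2 at 1.97 Å at the transition state. The carbon-oxygen bond starts from a C8-O2 distance of 1.42 Å at the reactant end of the path, and the new carbon-sulfur bond ends at a C4-S9 distance of 1.83 Å at the product end of the path.

How far has each bond come at that point? Here, charges are IAO charges and bond orders are Wiberg bond orders in the IAO basis, at B3LYP-D3(BJ)/def2-SVP. C4-S9 has covered 36% of the way to its product bond order at the transition state, and C8-O2 has covered 56% of the way to its product bond order. Along the path C8-O2 changes before C4-S9. The transition state is central, and on average the two forming and breaking bonds stand at 46% of their change in bond order at the transition state.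

The motion across the saddle point has a single imaginary frequency of 376i cm-1, and C8-O2 makes up 85% of the stretching of the two forming and breaking bonds in the imaginary mode.

On the charges, O2 carries -0.57 e on O2 at the reactant end of the path and then -0.73 e on O2 at the transition state. S9 carries 1.24 e on S9 at the reactant end of the path and then 1.46 e on S9 at the transition state.

So how high is the climb? In what follows, energies are given in electronic energy at PBE0-D3(BJ)/def2-TZVP//B3LYP-D3(BJ)/def2-SVP in the gas phase and a barrier is counted from the minimum at the reactant end of the path, unless something else is named. The calculation gives a barrier that comes to 28.5 kcal/mol above the minimum at the reactant end of the path, in electronic energy at PBE0-D3(BJ)/def2-TZVP//B3LYP-D3(BJ)/def2-SVP in the gas phase.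

And where does the step end? The computed profile closes with a reaction energy that comes to -16.8 kcal/mol between the minima at the two ends of the path, in electronic energy at PBE0-D3(BJ)/def2-TZVP//B3LYP-D3(BJ)/def2-SVP in the gas phase.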